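In `CC[C@:5]1(C(=O)N(C)C)[CH2:2][C:8](=O)[O:6]1>>CC[C:5](C(=O)N(C)C)=[O:6].O=[C:8]=[CH2:2]`, an ethyl group and a dimethylamide group sit on C5, and C5 is also bonded to the methylene carbon C2 and to the oxygen O6. Next to these, C8 bears a carbonyl oxygen and links C2 to O6. The step drawn here, read from left to right, is a [2+2] cycloreversion of a beta-lactone to a ketene and a carbonyl compound.

What does the reactant consist of? `CC[C@:5]1(C(=O)N(C)C)[CH2:2][C:8](=O)[O:6]1` holds a four-membered ring that runs C5, C2, C8, O6 and back to C5. The carbonyl at C8 and the ring oxygen O6 make up an ester link inside this ring. Outside the ring, C5 carries the ethyl chain through one bond and the amide carbonyl through another, and the amide nitrogen bears two methyl groups. C5 has four different substituents and is a stereocentre as drawn. C2 bears two hydrogens and no other group.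

Which bonds change? Two ring bonds break, C2-C5 and O6-C8, and these two share no atom. The two remaining ring bonds are C2-C8 and C5-O6. C2-C8 rises to a double bond, and C5-O6 rises to a double bond. The four ring atoms part as two pairs, C2 with C8 and C5 with O6.

What comes out? One product is the ketene `[CH2:2]=[C:8]=O`, in which the methylene carbon C2 is doubly bonded to C8, and C8 has kept its carbonyl oxygen. The other is `CC[C:5](=[O:6])C(=O)N(C)C`, in which O6 is now a carbonyl oxygen on C5. C5 there has three neighbours, the ethyl chain, the amide carbonyl and O6, and the stereocentre of the reactant is gone. A ketone carbonyl stands directly beside the amide carbonyl.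

In this class one molecule passes through the saddle point; level, geometries and harmonic frequencies: B3LYP-D3(BJ)/def2-SVP, gas phase; both barriers count from the reactant at its lowest located minimum. Vibrations keep half a quantum each even at absolute zero: the zero-point energy; its change on the way to the saddle point goes into the barrier. 54.0 kcal/mol in electronic energy, 51.1 kcal/mol with zero-point energy: a correction of -2.9 kcal/mol. 166 reactions counted for the class: a median correction of -3.0 kcal/mol, four in five between -3.5 kcal/mol and -2.6 kcal/mol. Among these reactions a correction of -3.0 kcal/mol brought the electronic barrier to the one with zero-point energy, within a margin of 0.5 kcal/mol, in at least four cases in five. Here: 54.0 kcal/mol less 3.0 kcal/mol leaves 51.0 kcal/mol, against 51.1 kcal/mol computed: 0.1 kcal/mol apart, inside the margin.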